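What does the saddle point between these two molecules look like, and what does it cost to get there?

The step as drawn: `CC(C)[C:7]#[N+:1][O-:9].CCS(=O)(=O)[C:2]#[N:3]>>CCS(=O)(=O)[c:2]1[o:9][n:1][c:7](C(C)C)[n:3]1`.

As drawn, from left to right, this step is a 1,3-dipolar cycloaddition of a nitrile oxide to a cyano group.

Partner A is `CC(C)[C:7]#[N+:1][O-:9]`, which bears N1, C7 and O9, and partner B is `CCS(=O)(=O)[C:2]#[N:3]`, which bears C2 and N3. Reading the labels: C7 carries the isopropyl group and is tied to N1, and N1 is tied to O9. C2 carries the ethylsulfonyl group and is tied to N3. Two bonds form, C7-N3 and O9-C2, and the product holds a five-membered ring. C7-N1 and N3-C2 are drawn as triple bonds on the left and sit in that ring on the right. Open points: how long are the new contacts at the saddle point? Does one stand further along than the other? What has happened to the bonds already there?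

The optimised saddle point has lengths of 2.08 Å for C7-N3 and 2.16 Å for O9-C2 at the transition state. For comparison, the path finishes with C7-N3 at 1.39 Å at the product end of the path and O9-C2 at 1.34 Å. The charges are IAO charges and the bond orders are of Wiberg's kind, in the IAO basis. In those terms the saddle point carries a C7-N3 bond order of 0.29 at the transition state and an O9-C2 bond order of 0.24. At the transition state, C7-N3 and O9-C2 are about equally far along. On average the two forming bonds stand at 22% of their change in bond order at the transition state, and the transition state is early. Of the bonds present in the reactants, the same structure has a C7-N1 bond order of 2.17 at the transition state, an N3-C2 bond order of 2.60 and an N1-O9 bond order of 1.32. Along the path the bonds change in one stage.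

Now the height. Energies are given in free energy (low modes after Grimme, 1 atm) at B3LYP-D3(BJ)/def2-SVP in the gas phase and a barrier is counted from the separated molecules, unless something else is named. The climb comes out as a barrier that comes to 17.3 kcal/mol above the separated molecules, in free energy (low modes after Grimme, 1 atm) at B3LYP-D3(BJ)/def2-SVP in the gas phase. Next to it stands a barrier that comes to 2.5 kcal/mol above the separated molecules, in electronic energy at B3LYP-D3(BJ)/def2-SVP in the gas phase.

What does it cost to bend each partner into shape? The electronic distortion energy of partner B at B3LYP-D3(BJ)/def2-SVP in the gas phase, 3.7 kcal/mol, is smaller than that of partner A, 20.5 kcal/mol. Against that cost stands an electronic interaction energy of -21.8 kcal/mol between the two distorted partners at the transition state at B3LYP-D3(BJ)/def2-SVP in the gas phase.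

Which pairing of frontier orbitals lies closer? The gap from the HOMO of partner B to the LUMO of partner A, 9.7 eV, is larger than the gap from the HOMO of partner A to the LUMO of partner B, 5.5 eV. Do the charges on the atoms of the new C7-N3 bond shift on the way to the saddle point? On partner A the calculation has C7 with a charge of 0.02 e at the reactant end of the path and C7 with a charge of 0.14 e at the transition state. On partner B it has N3 with a charge of -0.19 e at the reactant end of the path and N3 with a charge of -0.23 e at the transition state.

Where does the step end? The calculation places it at a -41.6 kcal/mol reaction energy between the separate, relaxed molecules of the two sides, in free energy (low modes after Grimme, 1 atm) at B3LYP-D3(BJ)/def2-SVP in the gas phase.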